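A: The bonds to make and break come out of `COC(=O)Oc1ccc(/[N:6]=[CH:9]/[C:8](C)=[N+:7]=[N-:1])cc1>>COC(=O)Oc1ccc(-[n:6]2[cH:9][c:8](C)[n:7][n:1]2)cc1`: N6-N1 forms, C9-C8 rises to a double bond, and N6-C9 and C8-N7 each drop to a single bond.

B: And what breaks outright?

A: Nothing does, as drawn. Walk along the chain: N6, C9, C8, N7 and N1 are joined in that sequence on the left, and every one of those links is still there on the right.

B: Then the two ends of the chain meet?

A: Yes. N6 stands at one end and N1 at the other, and the new bond joins them, so a five-membered ring closes.

B: What does each end look like as drawn?

A: N6 is an imine nitrogen with two neighbours, the aryl carbon and C9. N1 is the terminal nitrogen of the diazo group, with N7 as its one neighbour and a formal negative charge, while N7 carries the formal positive charge.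

B: And on the product side?

A: N6 has three neighbours: the aryl carbon, C9 and N1. The product as drawn carries formal charges on none of its atoms.

B: What becomes of C8 and C9?

A: C9 keeps its one hydrogen and C8 keeps its methyl group. In the reactant C9 is the imine carbon and C8 the diazo carbon; in the product they are the two ring carbons of the triazole, bonded to each other.

B: Where is the other substituent?

A: The methyl carbonate group stands para to N6 on the aryl ring, and none of the changing bonds touches it.

B: How high is the barrier to closing N6-N1?

A: Energies are electronic, at B3LYP-D3(BJ)/def2-SVP; the barrier is counted from the minimum at the reactant end of the path; each number in a solvent rests on single points at the gas-phase geometries and is set against the gas phase; 0.5 kcal/mol or less counts as about the same. The calculation gives this ring closure a barrier of 6.7 kcal/mol in the gas phase.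

B: For acetonitrile, the conductor-like model raises the barrier by 0.5 kcal/mol; SMD lowers it by 0.1 kcal/mol: both count as about the same as in the gas phase.

A: For toluene, the conductor-like model raises the barrier by 0.3 kcal/mol; SMD lowers it by 0.4 kcal/mol: both count as about the same as in the gas phase.

B: Acetonitrile and toluene leave the barrier about where the other does, 0.2 kcal/mol apart, both in the conductor-like model.

A: Charges are IAO charges.

B: The labelled atoms are the imine nitrogen N6, the imine carbon C9, the diazo carbon C8 and the diazo nitrogens N7 and N1; at them N6-N1 forms, C9-C8 rises to a double bond, N6-C9 and C8-N7 each drop to a single bond, and N7-N1 changes its computed bond order.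

A: At the transition state the labelled atoms bear 0.25 e less charge, signs aside, than at the reactant end of the path. Of every 100 steps computed alike whose labelled atoms bear over 0.10 e less charge, signs aside, at the transition state, acetonitrile in the conductor-like model lowers the barrier in 31, leaves it about the same in 36 and raises it in 33: this step is one of the 36 with about the same barrier; in SMD acetonitrile leaves this step's barrier about the same.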